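Look first at the two partners as drawn. In `O=[C:3]=[CH:8]Br` the ketene carbon C3 carries the oxygen and is double-bonded to C8, and C8 holds a bromine and a hydrogen. In `COC(C[CH:4]=[O:7])OC` the aldehyde carbon C4 has a methylene group beside it, and that methylene is bonded to a carbon carrying two methoxy groups.

As drawn, from left to right, this step is a [2+2] cycloaddition of a ketene with a carbonyl compound to a beta-lactone.

Two bonds have to form: C8-C4 forms and C3-O7 forms. C8-C3 drops to a single bond, and C4-O7 drops to a single bond. The product as drawn holds a four-membered ring of three carbons and one oxygen. In `COC(C[C@@H:4]1[C@@H:8](Br)[C:3](=O)[O:7]1)OC` the bromine sits on C8, the side chain with its two methoxy groups sits on C4, and C3 carries the carbonyl oxygen.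

The saddle point and the minima on both sides were optimised at B3LYP-D3(BJ)/def2-SVP in the gas phase. Every other level named here is a single point on those geometries. A paper usually hands a chemist one barrier at one level. How high is the barrier for these two molecules? How much does the number differ at another level, and in which direction?

Energies are given in electronic energy at B3LYP-D3(BJ)/def2-SVP in the gas phase, unless something else is named, and a barrier is counted from the separated molecules.

Take first the level whose name differs only in the basis set. Set against B3LYP-D3(BJ)/def2-SVP, B3LYP-D3(BJ)/6-31G(d)//B3LYP-D3(BJ)/def2-SVP lowers the barrier, counted from the separated molecules, by 1.4 kcal/mol, both in electronic energy in the gas phase. Two levels remain, each with a different functional and a different basis set. For the first of these, set against B3LYP-D3(BJ)/def2-SVP, M06-2X/def2-TZVP//B3LYP-D3(BJ)/def2-SVP raises the barrier, counted from the separated molecules, by 6.7 kcal/mol, both in electronic energy in the gas phase. For the second, set against B3LYP-D3(BJ)/def2-SVP, ωB97X-D/def2-TZVP//B3LYP-D3(BJ)/def2-SVP raises the barrier, counted from the separated molecules, by 7.0 kcal/mol, both in electronic energy in the gas phase.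

Those are the differences; now for the barriers themselves, starting from the level of the geometry. The saddle point carries a 10.8 kcal/mol barrier in electronic energy above the separated molecules at B3LYP-D3(BJ)/def2-SVP in the gas phase. Taking the single points in the same order, the calculation gives a 9.4 kcal/mol barrier in electronic energy above the separated molecules at B3LYP-D3(BJ)/6-31G(d)//B3LYP-D3(BJ)/def2-SVP in the gas phase. The next one comes out with a 17.6 kcal/mol barrier in electronic energy above the separated molecules at M06-2X/def2-TZVP//B3LYP-D3(BJ)/def2-SVP in the gas phase. The remaining one comes out with a 17.8 kcal/mol barrier in electronic energy above the separated molecules at ωB97X-D/def2-TZVP//B3LYP-D3(BJ)/def2-SVP in the gas phase.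

Now the other end of the step: the ring product set against the two starting molecules. What does each level give for that? The level of the geometry has a reaction energy in electronic energy between the separate, relaxed molecules of the two sides at B3LYP-D3(BJ)/def2-SVP in the gas phase that comes to -38.9 kcal/mol. Next stands a reaction energy in electronic energy between the separate, relaxed molecules of the two sides at B3LYP-D3(BJ)/6-31G(d)//B3LYP-D3(BJ)/def2-SVP in the gas phase that comes to -40.4 kcal/mol. Then comes a reaction energy in electronic energy between the separate, relaxed molecules of the two sides at M06-2X/def2-TZVP//B3LYP-D3(BJ)/def2-SVP in the gas phase that comes to -36.9 kcal/mol. The series closes with a reaction energy in electronic energy between the separate, relaxed molecules of the two sides at ωB97X-D/def2-TZVP//B3LYP-D3(BJ)/def2-SVP in the gas phase that comes to -37.3 kcal/mol.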